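`C[C:10]#[N+:1][CH-:9]/[C:3](C)=[C:5](/c1ccoc1)[CH3:7]`

When H7 crosses from C7 to C10, where along the way does the saddle point catch it? Here is the step as we draw it: `C[C:10]#[N+:1][CH-:9]/[C:3](C)=[C:5](/c1ccoc1)[CH3:7]>>C/[CH:10]=[N:1]/[CH:9]=[C:3](/C)[C:5](c1ccoc1)=[CH2:7]`. As drawn, from left to right, this step is a [1,6] shift of hydrogen from a methyl group, cis to the dipole on the far carbon of the vinyl group, to the nitrile carbon of a C-vinyl nitrile ylide, giving a 2-azatriene.

Let us read the left side along the chain. C10 carries a methyl group and stands in a triple bond to the positively charged N1. N1 is bonded to C9, which carries the formal negative charge. C9 is joined to C3, which bears a methyl group of its own and a double bond to C5. C5 carries a furan ring and the methyl carbon C7, and H7 is one of the three hydrogens on C7. On the right side, C10 bears the former H7 and C7 is a methylene end.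

H7-C10 forms and H7-C7 breaks. Along the chain, C7-C5 rises to a double bond, C5-C3 drops to a single bond, C3-C9 rises to a double bond and N1-C10 drops from a triple to a double bond. Which of the two bonds to H7 has come further at the saddle point? How do the chain bonds stand there? Does H7 carry a charge of its own across the gap?

We go to the saddle point. The optimised structure has lengths of 1.44 Å for H7-C10 and 1.29 Å for H7-C7 at the transition state. For scale, we write on the board H7-C7 at 1.11 Å at the reactant end of the path and H7-C10 at 1.11 Å at the product end of the path. Now we want a measure of progress for each bond. Bond orders are Wiberg bond orders in the IAO basis and charges are IAO charges, at B3LYP-D3(BJ)/def2-SVP. H7-C10 stands at 40% of its change in bond order at the transition state, and H7-C7 stands at 41% of its change in bond order. H7-C7 and H7-C10 are about equally far along at the transition state. The structure carries a synchronicity of 0.99 at the transition state. This is a central transition state, and the path runs in one stage.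

Along the chain, the saddle point has a C7-C5 bond order of 1.23 at the transition state and a C5-C3 bond order of 1.43. At the nitrogen end of the chain, we read a C3-C9 bond order of 1.32 and an N1-C9 bond order of 1.39.

Now the charge question. H7 starts with a charge of 0.13 e on H7 at the reactant end of the path and crosses with a charge of 0.12 e on H7 at the transition state. The receiving carbon C10 has a charge of -0.04 e on C10 at the reactant end of the path and then a charge of 0.04 e on C10 at the transition state.

How high is the climb? Unless something else is named, an energy here is an electronic energy at ωB97M-V/def2-TZVP on geometries from B3LYP-D3(BJ)/def2-SVP in the gas phase and a barrier is counted from the minimum at the reactant end of the path. One set of structures, the saddle point and the minima on both sides as optimised at B3LYP-D3(BJ)/def2-SVP, gives a barrier in electronic energy above the minimum at the reactant end of the path in the gas phase of 9.0 kcal/mol at B3LYP-D3(BJ)/def2-SVP, 9.1 kcal/mol at B3LYP-D3(BJ)/6-31G(d), 10.1 kcal/mol at ωB97X-D/def2-SVP, 11.5 kcal/mol at ωB97X-D/def2-TZVP and 12.5 kcal/mol at ωB97M-V/def2-TZVP. We also ask what a continuum solvent does to the barrier. At B3LYP-D3(BJ)/def2-SVP, in electronic energy, the SMD (solvation model based on density) continuum model of acetonitrile in place of the gas phase raises the barrier, counted from the minimum at the reactant end of the path, by 1.4 kcal/mol.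

Where does the step end? The step closes with a -26.2 kcal/mol reaction energy in electronic energy between the minima at the two ends of the path at ωB97M-V/def2-TZVP//B3LYP-D3(BJ)/def2-SVP in the gas phase.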